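Bonds to make and break, straight off the drawing: `COCC(C)(C)[CH:2]=[O+:3][BH-:4](C)C>>COCC(C)(C)[CH2:2][O:3][B:4](C)C`. B4-H4 breaks and H4-C2 forms: H4 moves from boron to the carbonyl carbon. The reactant is one molecule, an aldehyde held through its oxygen on dimethylborane. As drawn, O3 has a formal plus charge, with a double bond to C2 and a single bond to B4, and B4 has a formal minus charge. B4 holds H4 and two methyl groups besides O3, four bonds in all. C2 holds the aldehyde hydrogen and a quaternary carbon. That quaternary carbon has two methyl groups and a methoxymethyl arm, which puts the methoxy oxygen three bonds out from C2. Worth keeping in mind when I come back to this: the arm stands on the carbon next to C2, and nothing but hydrogen and that quaternary carbon sits on C2 itself. The product is one molecule again, an alkoxy dimethylborane with no formal charges. C2-O3 drops to a single bond. C2 is now a methylene group bearing the former H4, and B4 has three bonds and no hydrogen.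

We have computed 44 reactions of this reaction's class ourselves and counted them into a card (the numbers of one class's reactions, counted together); as drawn, each of them is a hydride shift from boron to carbon in the Lewis adduct of a borane and a carbonyl compound; all of them start from the adduct of formaldehyde, an aldehyde whose formyl group stands on a saturated carbon, methyl glyoxylate, or a ketone, and borane or dimethylborane, and have their barrier counted from that adduct, not from the free reactants. Measured from the minimum at the reactant end of the path, every barrier here is an electronic energy at ωB97M-V/def2-TZVP//B3LYP-D3(BJ)/def2-SVP in the gas phase. Eight of ten barriers of the card lie between 11.0 kcal/mol and 14.8 kcal/mol; the median is 13.2 kcal/mol. The card's test on itself: each member is left out in turn and given the median of the others; the mean absolute error is 1.1 kcal/mol, and 82% of the estimates lie within two kcal/mol. The card's estimate for this reaction, made without it, comes to 13.2 kcal/mol. 12.6 kcal/mol is the barrier from this reaction's own calculation. That lies inside the span of the card's middle eight tenths. The estimate missed by 0.6 kcal/mol, too high; that is smaller than the card's mean error of 1.1 kcal/mol. At the saddle point, H4-C2 measures 1.95 Å to 2.12 Å in eight of ten of the card's reactions, 2.06 Å by the card's estimate and 1.96 Å in the calculation; B4-H4 measures 1.24 Å to 1.26 Å in eight of ten of the card's reactions, 1.24 Å by the card's estimate and 1.26 Å in the calculation.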